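Put yourself in the forecaster's seat, with nothing but the two drawings. The forecaster thought at once of a ring closure in which an open conjugated chain folds its two ends onto each other. Look at the reactant yourself, `CO/[C:2](C)=[N:1]/[CH:8]=[CH:5]/C`. C2 carries a methoxy group and a methyl group and is doubly bonded to N1. N1 is joined to C8, and C8 is doubly bonded to C5, which carries a methyl group. Now the product, `CO[C:2]1(C)[N:1]=[CH:8][CH:5]1C`. What has happened? C2-C5 forms, and so a ring of four atoms closes: C2, N1, C8 and C5. In the drawings C2-N1 drops to a single bond, C8-N1 rises to a double bond, and C8-C5 drops to a single bond.

How did the forecaster get from there to numbers? The forecaster reasoned that the open chain is conjugated and relaxed, while the small ring with its tight angles and its inner double bond should lie clearly above it in energy. It reasoned that a closure of this kind is allowed, so the barrier would be large but still passable. The forecaster thought that the methoxy group on C2 would make that carbon a poorer partner for the new bond, which should not help the closure. The forecaster argued that a product lying above the reactant should pull the transition state toward the ring. It therefore expected a late saddle point. The new bond was expected to be already rather short there, yet still clearly longer than a finished single bond between carbons.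

Now to the calculation, geometry ahead of energy. How close are the two ends at the top? The calculation gives C2-C5 at 2.08 Å at the transition state, and the closed ring has C2-C5 at 1.59 Å at the product end of the path. A word on terms: by bond order is meant the Wiberg bond order in the IAO basis, by charge the IAO charge. At the saddle point the calculation finds a C2-C5 bond order of 0.49 at the transition state, and C2-C5 has covered 51% of the way to its product bond order. Around the ring the same structure shows a C8-C5 bond order of 1.30, a C8-N1 bond order of 1.60 and a C2-N1 bond order of 1.21. As for the course of the path, the path runs in one stage.

You now need energies, and a convention with them: the level is B3LYP-D3(BJ)/def2-SVP in the gas phase and the energies are given in electronic energy, unless something else is named; a barrier is counted from the minimum at the reactant end of the path. How high is the climb? The calculation gives a barrier of 42.6 kcal/mol in electronic energy above the minimum at the reactant end of the path at B3LYP-D3(BJ)/def2-SVP in the gas phase. For the ring against the chain it gives a reaction energy of 21.4 kcal/mol in electronic energy between the minima at the two ends of the path at B3LYP-D3(BJ)/def2-SVP in the gas phase.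

That leaves the verdicts, item by item. On the barrier: the blind forecast of 40.0 kcal/mol for the barrier in electronic energy above the minimum at the reactant end of the path at B3LYP-D3(BJ)/def2-SVP in the gas phase came out 2.6 kcal/mol too low. On the length of the new bond: the blind forecast of 2.12 Å for C2-C5 at the transition state came out 0.04 Å too long, which counts as a hit. On the place of the saddle point along the path: the blind forecast that the transition state would be late does not hold: the saddle point is central.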